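Question: how does `[CH2-:9]/[NH+:1]=[C:3](/C)[C@:6]1(O)C[NH:2]1` turn into `CC1=C(O)CNCN1` in a single elementary step, and what does the step cost?

Read the structures as drawn. C9 is a methylene carbon with a formal negative charge, bonded to N1, which carries the formal positive charge and is double-bonded to C3. C3 bears a methyl group and is joined to C6. C6 bears a hydroxyl group and belongs to a three-membered ring with N2 and one methylene carbon. In the product a six-membered ring holds C9, N1, C3, C6, that methylene carbon and N2. Two bonds therefore change as drawn: C9-N2 forms, and N2-C6 breaks, which opens the small ring. The reacting atoms C9, N1, C3, C6 and N2 make a ring of five atoms at the transition state.

Which of the two events has come further at the saddle point? The optimised geometry shows 1.85 Å for C9-N2 and 1.51 Å for N2-C6 at the transition state. For what comes next, charges are IAO charges and bond orders are Wiberg bond orders in the IAO basis. By that measure C9-N2 has made 49% of its change in bond order at the transition state, whereas N2-C6 has made 12% of its change in bond order. As for the sequence, along the path C9-N2 changes before N2-C6. Is there a resting point between the two events? The calculation finds that the path runs in one stage.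

Where does the charge on the carbanion end go as it meets the ring nitrogen? The calculation gives -0.36 e on C9 at the reactant end of the path and then -0.05 e on C9 at the transition state.

How high is the climb? For the energies, energies are given in electronic energy at B3LYP-D3(BJ)/def2-SVP in the gas phase, unless something else is named, and a barrier is counted from the minimum at the reactant end of the path. The calculation gives a 34.2 kcal/mol barrier in electronic energy above the minimum at the reactant end of the path at B3LYP-D3(BJ)/def2-SVP in the gas phase. Where does the step end? The calculation gives a reaction energy of -54.7 kcal/mol in electronic energy between the minima at the two ends of the path at B3LYP-D3(BJ)/def2-SVP in the gas phase.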